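Which bonds change in the step `C/[C:1](O)=[C:5](\N)[C:3](N)=[O:6]>>C[C@@:1]1(O)[O:6][C:3](N)=[C:5]1N`, and how high is its barrier? The open-chain reactant carries a methyl group and a hydroxyl group on C1, which is double-bonded to C5; C5 bears an amino group and is joined by a single bond to C3, and C3 bears a second amino group and is double-bonded to O6. One chain therefore holds an enol and a primary amide, and both structures are drawn neutral. The bonds that change in this step: a carbon-oxygen bond forms, a carbon-carbon single bond becomes a double bond, a carbon-carbon double bond becomes a single bond and a carbon-oxygen double bond becomes a single bond; the members of its class, steps that start from one molecule, drawn from a public data set and recomputed here, share this pattern. Of a structure only the changing bonds, and which of them have an atom in common, decide on membership; 9 non-hydrogen atoms is the largest member's size. The new bond C1-O6 joins the amide's carbonyl oxygen to the enol carbon that bears the hydroxyl group. C1-C5 drops to a single bond, C3-C5 rises to a double bond, and C3-O6 drops to a single bond. The product is a four-membered ring of C1, O6, C3 and C5 in which O6 is the ring oxygen and C3 and C5 are the two carbons of a ring double bond, each with its amino group. C1 now bears the methyl group, the hydroxyl group, O6 and C5, and it is a stereocentre with the configuration as drawn. Barriers from the minimum at the reactant end of the path, in electronic energy, in the gas phase, on geometries optimised at B3LYP-D3(BJ)/def2-SVP. From B3LYP/def2-SVP to B3LYP-D3(BJ)/def2-SVP this step's barrier goes from 58.8 kcal/mol to 58.9 kcal/mol: by +0.1 kcal/mol. For that change the class's median is +0.3 kcal/mol over 123 steps computed alike; eight of ten lie between -0.2 kcal/mol and +0.7 kcal/mol; this step lies inside that span. The class's median move is small, +0.3 kcal/mol, so it is the allowance that counts; for a next step of this class computed alike, add the class's median to its barrier at B3LYP/def2-SVP and allow 0.5 kcal/mol either way for the barrier at B3LYP-D3(BJ)/def2-SVP: in the class itself that held for eight of ten or more of the steps. Taken as it is, this step's barrier at B3LYP/def2-SVP misses the one at B3LYP-D3(BJ)/def2-SVP by 0.1 kcal/mol; the class's median added gives a sum of 59.1 kcal/mol, 0.2 kcal/mol away: within the allowance; for this one step adding the median widens the miss. This step is itself among the 123 steps counted.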